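`c1cc(C)ccc1C[N:2]1CC[C@@H]2[C@H]3CCCN3c3c([C@@H]21)cccc3.[Br:9][CH2:3]C=C`

I start with what is drawn. N2 has three carbon neighbours: the methylene of a benzyl group whose ring bears a methyl group, a ring methylene, and a ring methine that carries a benzene ring. A second nitrogen sits in the substrate too; it bears no label and keeps its three bonds. In the allyl bromide, C3 carries Br9 and a vinyl group.

I write the step out: `c1cc(C)ccc1C[N:2]1CC[C@@H]2[C@H]3CCCN3c3c([C@@H]21)cccc3.[Br:9][CH2:3]C=C>>C=C[CH2:3][N@+:2]1(Cc2ccc(C)cc2)CC[C@@H]2[C@H]3CCCN3c3ccccc3[C@@H]21.[Br-:9]`

Two bonds change. N2-C3 forms and C3-Br9 breaks. In the product N2 has four carbon neighbours and a formal positive charge, and Br9 stands alone as bromide.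

The step is a displacement of halide from an alkyl halide by a tertiary amine.

One saddle point separates these two sides. How high is it? Which kind of energy do I quote? From which zero do I count? I take these one at a time.

I fix my convention now: gas-phase electronic energy is meant, measured from the isolated molecules, unless said otherwise. OrbMol v2 (a neural network potential) gave both energies and geometries.

For this saddle point I write down a barrier that comes to 23.0 kcal/mol in electronic energy above the isolated molecules. The path started from a single initial conformer.

Now the kind of energy. The treatment of low modes after Grimme gives each vibration an entropy between that of a harmonic oscillator and that of a free rotor, and the softer the vibration, the closer to the rotor, while zero-point energy and enthalpy stay harmonic. I go straight from the bare electronic energy to the free energy. The barrier from the separate molecules rises by 15.6 kcal/mol as free energy (Grimme's treatment of low modes, at 298 K and 1 atm) takes the place of electronic energy. I note a barrier that comes to 38.6 kcal/mol in free energy above the separate molecules.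

Next, the zero. Two partners offer two candidates: the molecules apart, or the minimum where they lie together. I compare them. The electronic barrier is 8.8 kcal/mol higher from the two partners' complex than from the isolated molecules. For the pair I note a barrier that comes to 31.8 kcal/mol in electronic energy above the two partners' complex. The free-energy figure beside it is a barrier that comes to 33.0 kcal/mol in free energy above the complex of both partners. The potential was built to copy ωB97M-V with def2-TZVPD.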